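How high is the barrier for the step `C(C)(C)[C@@H]1[N:4]([C@H](C(=O)NC1=O)c1ccccc1)CCC[CH2:1][Br:6]>>[C@H]1([N+:4]2(CCC[CH2:1]2)[C@H](C(=O)NC1=O)c1ccccc1)C(C)C.[Br-:6]`, and how long are the two changing bonds at the transition state?

The forecaster thought of charge on seeing these structures: a neutral molecule should become a separated cation and anion. As drawn, the step is a displacement of bromide by an amine of the same chain, which closes a ring.

Let us read the drawing slowly. The reactant has a six-membered ring with two carbonyl groups, an isopropyl group and a phenyl group. N4 belongs to that ring and carries the chain that ends in C1 and Br6. The N4-C1 bond forms and the C1-Br6 bond breaks. In the product a second ring of five atoms shares the nitrogen, which bears a positive charge, and bromide stands apart.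

Now the reasoning, piece by piece. The forecaster reasoned that the transition state would carry heavy charge separation. It reasoned that this separation would push the barrier up and make the transition state late. The carbon-bromine bond should have to stretch beyond its normal length to stabilise the charge. The forecaster expected slight electrostatic help for the departing bromide from the phenyl ring. The forecaster judged N4 a poor nucleophile. It reasoned that the neighbouring carbonyl groups would lower the availability of the lone pair. It also expected the substituted carbons on each side of N4 to hamper attack at C1. The forecaster concluded that these effects would add to the barrier. It pictured the forming N4-C1 bond as longer than a finished ammonium bond. That bond should also be advanced because a late transition state was expected.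

Now to the calculation, and to your questions one at a time. The neural network potential OrbMol v2 provided both energies and geometries. Values are gas-phase electronic energy, counted from the path's first minimum, unless noted.

For the step as a whole there is a 6.9 kcal/mol reaction energy between the path's two minima, where the products remain together as an ion pair. On the height you asked about, the calculation gives a barrier of 30.5 kcal/mol, and the blind forecast of 29.0 kcal/mol for the barrier lies 1.5 kcal/mol under the calculated value. The path was traced from one initial conformer.

Next, the state of the two bonds. GFN2-xTB gave the Wiberg bond orders. The saddle point has an N4-C1 bond order of 0.37 at the saddle point and a C1-Br6 bond order of 0.50.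

The bond to bromine comes next: the optimised structures have C1-Br6 at 1.95 Å at the reactant end and C1-Br6 measuring 2.57 Å in the transition structure. The guess of 2.55 Å for C1-Br6 is 0.02 Å shorter than the calculated value.

That leaves the new bond to nitrogen, with an N4-C1 length of 1.53 Å at the end of the path and N4-C1 measuring 1.96 Å at the transition state. The guess of 2.10 Å for N4-C1 is 0.14 Å longer than the calculated value. The potential imitates ωB97M-V in def2-TZVPD. The reaction energy is uphill only because nothing solvates the ions in the gas phase: in a polar solvent such a ring closure runs downhill, to the ammonium salt.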